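`C[C:6](=[O:7])[N:4](C)[Si:3](C)(C)c1ccncc1`

Note to self, groups first. On the left, N4 carries three partners: a methyl group, the carbonyl carbon C6 and the silicon Si3. C6 carries a methyl group and is double-bonded to O7. Si3 carries two methyl groups and a pyridine ring, joined through the ring carbon opposite the ring nitrogen. The reaction as drawn: `C[C:6](=[O:7])[N:4](C)[Si:3](C)(C)c1ccncc1>>C/[C:6]([O:7][Si:3](C)(C)c1ccncc1)=[N:4]\C`. The step drawn here, read from left to right, is a 1,3-shift of a silyl group from nitrogen to oxygen. The left-hand molecule is an amide with silicon on its nitrogen, and N4 bears no hydrogen. The right-hand molecule is a silyl imidate, an isomer of it, with O7 as the link between C6 and Si3 and with N4 bound to C6 and its methyl group. On the product side Si3-O7 is the new bond, and Si3-N4 is gone. N4-C6 rises to a double bond. C6-O7 drops to a single bond. Si3 has four partners on either side, the fourth being N4 on the left and O7 on the right. The pyridine ring has six members. Neither molecule carries a formal charge. Electronic energies in the gas phase are used throughout; both levels are run on one set of geometries, from B3LYP-D3(BJ)/def2-SVP; reaction energies are differences between the reactant and the product, each at its lowest located minimum. At B3LYP/def2-SVP this step's reaction energy is 2.3 kcal/mol; at B3LYP-D3(BJ)/def2-SVP it is 4.1 kcal/mol; the shift is +1.8 kcal/mol. For this class (198 counted steps), the shift has a median of +1.9 kcal/mol, eight of ten from +1.0 kcal/mol to +3.6 kcal/mol; this step is among those counted and lies inside that span. For a further step in this class, its reaction energy at B3LYP/def2-SVP plus 1.9 kcal/mol stands for the one at B3LYP-D3(BJ)/def2-SVP, allowing 1.7 kcal/mol, that span's farthest reach from its median; the margin tells how well the one level can stand in for the other in this class, not how accurate either is. This step by the rule: 2.3 kcal/mol plus 1.9 kcal/mol comes to 4.2 kcal/mol; at B3LYP-D3(BJ)/def2-SVP the calculation gives 4.1 kcal/mol; the difference, 0.1 kcal/mol, is inside the margin.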